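`c1coc([C:6]#[CH:3])c1.C[BH:5]C`

Start with what hangs on the reacting atoms. C6 of the alkyne carries a furan ring, a five-membered ring with one oxygen, joined through the ring carbon next to that oxygen. C3, the other alkyne carbon, carries a single hydrogen. B5 carries two methyl groups and H5. The reaction as drawn is `c1coc([C:6]#[CH:3])c1.C[BH:5]C>>C[B:5](C)/[CH:3]=[CH:6]/c1ccco1`. The step drawn here, read from left to right, is a hydroboration of an alkyne by a free monomeric borane, boron and hydrogen adding to one side over four centres. The alkyne `[CH:3]#[C:6]c1ccco1` is terminal, with its triple bond between C3 and C6. The borane `C[BH:5]C` is dimethylborane, and its boron has three neighbours: the two methyl carbons and H5. Two bonds form and one breaks. B5-H5 breaks. C3-B5 forms at the alkyne carbon with the hydrogen, and C6-H5 forms at the alkyne carbon with the furan ring. The C3-C6 triple bond ends up as a double bond. The product `C[B:5](C)/[CH:3]=[CH:6]/c1ccco1` is a borane on a carbon-carbon double bond: C3 now bears the dimethylboryl group and its own hydrogen, C6 bears the furan ring and the former H5, and boron and the furan ring stand on opposite sides of that double bond. One level throughout, B3LYP-D3(BJ)/def2-SVP, geometries and harmonic frequencies included; 298.15 K, ideal gases at 1 atm each; in this class two molecules meet at the saddle point; each barrier is taken from the separated molecules. To the electronic barrier are added the changes in zero-point energy and thermal enthalpy and the entropy term, which is minus the temperature times the change in entropy. In free energy the barrier of this step reads 15.7 kcal/mol, in electronic energy 2.2 kcal/mol: they differ by the correction, +13.5 kcal/mol. Two molecules become one unit at the saddle point, so free motion turns into vibration: the entropy term alone comes to +12.6 kcal/mol. In the 76 steps counted for this class the median correction is +13.5 kcal/mol, four in five from +10.9 kcal/mol to +14.5 kcal/mol; this step's correction lies inside that range. With only the electronic barrier of a further step in hand: add 13.5 kcal/mol, keep 2.6 kcal/mol as margin; at least four of five counted steps lay inside. For this step the sum is 15.7 kcal/mol, the computed barrier 15.7 kcal/mol: a gap of 0.0 kcal/mol, inside the margin.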